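`O=[N+]([O-])/[CH:2]=[CH:5]/[CH:9]=[CH2:8].CNC(=O)[CH:6]=[CH2:4]`

At the saddle point the reacting atoms C2, C5, C9, C8, C4 and C6 form a ring of six, in the exo arrangement, with the diene in its s-cis shape. The diene `O=[N+]([O-])/[CH:2]=[CH:5]/[CH:9]=[CH2:8]` carries a nitro group on C2 and ends in the methylene carbon C8. The alkene `CNC(=O)[CH:6]=[CH2:4]` carries the methylamide group on C6 and has C4 as its methylene end. Two new bonds are drawn in the product `CNC(=O)[C@@H:6]1[C@@H:2]([N+](=O)[O-])[CH:5]=[CH:9][CH2:8][CH2:4]1`: C8-C4 forms between the two methylene ends, and C2-C6 forms between the two substituted carbons. Inside the diene, C8-C9 drops to a single bond, C5-C2 drops to a single bond, and C9-C5 rises to a double bond. In the alkene, C4-C6 drops to a single bond. The product is thus a cyclohexene with the nitro and amide groups on neighbouring ring carbons.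

The saddle point and the minima on both sides were optimised at B3LYP-D3(BJ)/def2-SVP in the gas phase; every other level named below is a single point on those geometries. How high is the barrier at the geometry's own level, and what do the other levels give for the same structures? As a convention, energies are given in electronic energy at B3LYP-D3(BJ)/def2-SVP in the gas phase, unless something else is named, and a barrier is counted from the separated molecules.

For the geometries' own level the calculation gives a barrier in electronic energy above the separated molecules at B3LYP-D3(BJ)/def2-SVP in the gas phase that comes to 6.2 kcal/mol. The single point with the other basis set yields a barrier in electronic energy above the separated molecules at B3LYP-D3(BJ)/6-31G(d)//B3LYP-D3(BJ)/def2-SVP in the gas phase that comes to 6.0 kcal/mol. Next in the list of names stands a barrier in electronic energy above the separated molecules at M06-2X/6-31G(d)//B3LYP-D3(BJ)/def2-SVP in the gas phase that comes to 8.6 kcal/mol. Then comes a barrier in electronic energy above the separated molecules at M06-2X/6-311+G(d,p)//B3LYP-D3(BJ)/def2-SVP in the gas phase that comes to 10.8 kcal/mol. The third entry of this family is a barrier in electronic energy above the separated molecules at M06-2X/def2-TZVP//B3LYP-D3(BJ)/def2-SVP in the gas phase that comes to 12.8 kcal/mol. The remaining level has a barrier in electronic energy above the separated molecules at PBE0-D3(BJ)/def2-TZVP//B3LYP-D3(BJ)/def2-SVP in the gas phase that comes to 8.4 kcal/mol.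

How does each of these numbers stand against that of the geometry's own level? The shifts are taken in the same order of levels. In electronic energy in the gas phase, the change from B3LYP-D3(BJ)/def2-SVP to B3LYP-D3(BJ)/6-31G(d)//B3LYP-D3(BJ)/def2-SVP moves the barrier, counted from the separated molecules, by 0.2 kcal/mol, which counts as about the same. In electronic energy in the gas phase, the change from B3LYP-D3(BJ)/def2-SVP to M06-2X/6-31G(d)//B3LYP-D3(BJ)/def2-SVP raises the barrier, counted from the separated molecules, by 2.4 kcal/mol. In electronic energy in the gas phase, the change from B3LYP-D3(BJ)/def2-SVP to M06-2X/6-311+G(d,p)//B3LYP-D3(BJ)/def2-SVP raises the barrier, counted from the separated molecules, by 4.6 kcal/mol. In electronic energy in the gas phase, the change from B3LYP-D3(BJ)/def2-SVP to M06-2X/def2-TZVP//B3LYP-D3(BJ)/def2-SVP raises the barrier, counted from the separated molecules, by 6.7 kcal/mol. In electronic energy in the gas phase, the change from B3LYP-D3(BJ)/def2-SVP to PBE0-D3(BJ)/def2-TZVP//B3LYP-D3(BJ)/def2-SVP raises the barrier, counted from the separated molecules, by 2.3 kcal/mol.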